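`c12ccc(S([N:6]3[C@@H:2]([C:5](OCC)=O)[CH2:3][CH2:7][CH2:1][CH2:4]3)(=O)=O)cc1sc(=O)[nH]2`

On both sides of the step N6 carries the aryl sulfonyl group, C2 carries the ethyl ester through C5, and the configuration at C2 stays as drawn. The molecule is `c12ccc(S([N:6]3[C@@H:2]([C:5](OCC)=O)[CH2:3][CH2:7][CH2:1][CH2:4]3)(=O)=O)cc1sc(=O)[nH]2`. No bond forms or breaks: this is a piperidine ring passing out of its chair. The moving part is the saturated ring C2-C3-C7-C1-C4-N6, closed by the bond from N6 back to C2, while the ester and the fused aryl group ride on it as substituents. The energies and geometries are those of the neural network potential OrbMol v2.

The forecaster began at N6: the strongly withdrawing aryl sulfonyl group had to leave that nitrogen flatter than an ordinary amine nitrogen, though still somewhat pyramidal, and the sulfonyl oxygens then pressed against anything lying in the mean ring plane at C2, which was why the forecaster placed C5 axial in a low-strain start. Leaving the chair, the forecaster reasoned, meant passing a half-chair-like geometry with eclipsing along C3-C7-C1-C4, at about the usual cost for a plain saturated ring. The flattened nitrogen seemed to ask for less torsion around C2-N6 and C4-N6, which pointed to a cheaper passage. Against that, the ester had to stay roughly pseudoaxial, since swinging toward the ring plane brought the sulfonyl clash back. The forecaster judged that these effects largely cancelled, leaving a small net lowering. The twist-boat product was placed a little under the usual gap above the chair, as the flattened nitrogen tolerated twisting and the ester kept a pseudoaxial position. Weak contacts between the ester and the sulfonyl or aryl group were given little weight in the gas phase, and the fused aryl group was treated as a remote spectator.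

In the calculation, the ring sets out as a chair and ends as a boat-like form. The chair is the one in which C5 on C2 is axial, and a chair with an axial group need not be the lower of the ring's two chairs. The ring's puckering amplitude goes from 0.54 Å in the chair to 0.55 Å in the transition state and to 0.73 Å in the boat-like form. The potential mimics ωB97M-V/def2-TZVPD. In the chair the total of the bond angles around N6 is about 355°, at the transition state 358°, in the boat-like form about 360°. The zero is the starting minimum, with gas-phase electronic energy. The step itself crosses a barrier of 8.5 kcal/mol. The path was traced from a single initial conformer. The guess for the barrier, 9.5 kcal/mol, was 1.0 kcal/mol too high. The second minimum sits 5.4 kcal/mol above the first, and the forecast of 4.5 kcal/mol for the end minus the start was 0.9 kcal/mol too low. The ring in the boat-like form faces a return barrier of 3.1 kcal/mol. The other chair lies beyond this step and was not computed.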